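On the left of the board we have `[CH:9]#[N+:2][NH-:5]`. C9 carries one hydrogen and is triply bonded to N2, which bears a formal plus charge, and next to N2 sits N5, with one hydrogen and a formal minus charge. Beside it stands `C1CC[C:7](C2CC2)=[CH:1]C1`, a six-membered ring. C7 carries a cyclopropyl group, and C1, its partner in the ring double bond, carries one hydrogen. On the right we draw `C1CC[C@:7]2(C3CC3)[CH:9]=[N:2][NH:5][C@@H:1]2C1`.

Reading across, two bonds form: C9-C7 and N5-C1. C7-C1 drops to a single bond, and C9-N2 goes from triple to double as drawn. The step drawn here, read from left to right, is a 1,3-dipolar cycloaddition of a nitrile imine to an alkene. At the saddle point the reacting atoms form a ring of five atoms.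

The saddle point and the minima on both sides were optimised at B3LYP-D3(BJ)/def2-SVP, and every other level here is a single point on those geometries. So what do we ask? How far does the barrier differ from one level to the next, and how far does the reaction energy? Before any number goes on the board, we fix our reference: what follows is electronic energy at B3LYP-D3(BJ)/def2-SVP in the gas phase, with each barrier counted from the separated molecules, wherever nothing else is named.

We take the shifts one at a time, starting with two levels that replace the basis set of the geometry's level. One of these also leaves off the dispersion term. Set against B3LYP-D3(BJ)/def2-SVP, B3LYP/6-31G(d)//B3LYP-D3(BJ)/def2-SVP raises the barrier, counted from the separated molecules, by 7.4 kcal/mol; both barriers are in electronic energy in the gas phase. For the second of the pair, with the dispersion term back in place, set against B3LYP-D3(BJ)/def2-SVP, B3LYP-D3(BJ)/6-31G(d)//B3LYP-D3(BJ)/def2-SVP lowers the barrier, counted from the separated molecules, by 1.1 kcal/mol; both barriers are in electronic energy in the gas phase.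

Now we replace the functional and the basis set at once. Set against B3LYP-D3(BJ)/def2-SVP, PBE0-D3(BJ)/def2-TZVP//B3LYP-D3(BJ)/def2-SVP raises the barrier, counted from the separated molecules, by 2.3 kcal/mol; both barriers are in electronic energy in the gas phase.

The remaining pair shares one functional and differs in basis set, and one of the two basis sets is the geometry's own. We begin with that one. Set against B3LYP-D3(BJ)/def2-SVP, ωB97X-D/def2-SVP//B3LYP-D3(BJ)/def2-SVP raises the barrier, counted from the separated molecules, by 3.1 kcal/mol; both barriers are in electronic energy in the gas phase. Its partner comes next on the board: set against B3LYP-D3(BJ)/def2-SVP, ωB97X-D/def2-TZVP//B3LYP-D3(BJ)/def2-SVP raises the barrier, counted from the separated molecules, by 6.0 kcal/mol; both barriers are in electronic energy in the gas phase.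

With the shifts written down, how high are the barriers themselves? We list them in the same order. Keeping the structures of the saddle point and of the minima on both sides as B3LYP-D3(BJ)/def2-SVP gave them, the barrier in electronic energy above the separated molecules in the gas phase is 7.8 kcal/mol at B3LYP-D3(BJ)/def2-SVP, 15.2 kcal/mol at B3LYP/6-31G(d), 6.7 kcal/mol at B3LYP-D3(BJ)/6-31G(d), 10.1 kcal/mol at PBE0-D3(BJ)/def2-TZVP, 10.9 kcal/mol at ωB97X-D/def2-SVP and 13.8 kcal/mol at ωB97X-D/def2-TZVP.

What about the far end of the path, the separated product set against the separated reactants? Our column starts with a -60.8 kcal/mol reaction energy in electronic energy between the separate, relaxed molecules of the two sides at B3LYP-D3(BJ)/def2-SVP in the gas phase. Then we write a -53.5 kcal/mol reaction energy in electronic energy between the separate, relaxed molecules of the two sides at B3LYP/6-31G(d)//B3LYP-D3(BJ)/def2-SVP in the gas phase. Beside it stands a -61.9 kcal/mol reaction energy in electronic energy between the separate, relaxed molecules of the two sides at B3LYP-D3(BJ)/6-31G(d)//B3LYP-D3(BJ)/def2-SVP in the gas phase. The next entry is a -64.5 kcal/mol reaction energy in electronic energy between the separate, relaxed molecules of the two sides at PBE0-D3(BJ)/def2-TZVP//B3LYP-D3(BJ)/def2-SVP in the gas phase. The final pair is a -70.2 kcal/mol reaction energy in electronic energy between the separate, relaxed molecules of the two sides at ωB97X-D/def2-SVP//B3LYP-D3(BJ)/def2-SVP in the gas phase and a -63.9 kcal/mol reaction energy in electronic energy between the separate, relaxed molecules of the two sides at ωB97X-D/def2-TZVP//B3LYP-D3(BJ)/def2-SVP in the gas phase.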